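`O=[S:1]1(=O)[CH2:5][CH:7]=[CH:9][CH:10]=[C:8](C2CC2)[CH2:3]1`

What sits at the reacting atoms? S1 bears two oxygens and is bonded to two methylene carbons, C3 and C5. C3 is joined to C8, which bears the cyclopropyl group, and C5 is joined to C7. The drawn ring has seven members. The reaction as drawn is `O=[S:1]1(=O)[CH2:5][CH:7]=[CH:9][CH:10]=[C:8](C2CC2)[CH2:3]1>>O=[S:1]=O.C1CC1[C:8](/[CH:10]=[CH:9]\[CH:7]=[CH2:5])=[CH2:3]`. The step drawn here, read from left to right, is a cheletropic loss of sulfur dioxide from a 2,7-dihydrothiepine 1,1-dioxide to a hexa-1,3,5-triene whose middle double bond is cis along the chain. What must change on paper? C5-S1 and C3-S1 break. C5-C7, C9-C10 and C8-C3 each rise to a double bond, and C7-C9 and C10-C8 each drop to a single bond.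

How hard should that be? From the structures the forecaster reasoned that the ring was flexible enough to reach the required geometry. The forecaster judged sulfur dioxide an excellent leaving fragment. It reasoned that the step would be accessible on heating but slow at room temperature. And the energy of the whole change? The forecaster reasoned that strong carbon-sulfur bonds would be traded for a further carbon-carbon pi bond and a conjugated triene. It expected the bonds lost to outweigh the pi bond gained, so the electronic energy should rise from left to right.

A sceptic asks which barrier is meant before accepting any figure: energies are given in electronic energy at ωB97M-V/def2-TZVP//B3LYP-D3(BJ)/def2-SVP in the gas phase, unless something else is named, and a barrier is counted from the reactant at its lowest located minimum. How high is the saddle point on that scale? The calculation places it at a 37.5 kcal/mol barrier in electronic energy above the reactant at its lowest located minimum at ωB97M-V/def2-TZVP//B3LYP-D3(BJ)/def2-SVP in the gas phase. The blind forecast of 31.0 kcal/mol for the barrier in electronic energy above the reactant at its lowest located minimum at ωB97M-V/def2-TZVP//B3LYP-D3(BJ)/def2-SVP in the gas phase was 6.5 kcal/mol too low.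

Does that figure survive a change in the kind of energy? The first stop is a 34.8 kcal/mol barrier in electronic energy with zero-point energy above the reactant at its lowest located minimum at ωB97M-V/def2-TZVP//B3LYP-D3(BJ)/def2-SVP in the gas phase. The next is a 35.4 kcal/mol barrier in enthalpy above the reactant at its lowest located minimum at ωB97M-V/def2-TZVP//B3LYP-D3(BJ)/def2-SVP in the gas phase. Then comes a 33.4 kcal/mol barrier in free energy (harmonic, 1 atm) above the reactant at its lowest located minimum at ωB97M-V/def2-TZVP//B3LYP-D3(BJ)/def2-SVP in the gas phase. A different treatment of the soft vibrations gives a 33.8 kcal/mol barrier in free energy (low modes after Grimme, 1 atm) above the reactant at its lowest located minimum at ωB97M-V/def2-TZVP//B3LYP-D3(BJ)/def2-SVP in the gas phase. The standard state of a free energy names the pressure or concentration at which each species is counted, and for dissolved species that is as a rule a fixed molar concentration. With that reference changed, the two free energies read as a 33.4 kcal/mol barrier in free energy (harmonic, 1 M) above the reactant at its lowest located minimum at ωB97M-V/def2-TZVP//B3LYP-D3(BJ)/def2-SVP in the gas phase and a 33.8 kcal/mol barrier in free energy (low modes after Grimme, 1 M) above the reactant at its lowest located minimum at ωB97M-V/def2-TZVP//B3LYP-D3(BJ)/def2-SVP in the gas phase.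

What if the geometries stay and the method changes? With the saddle point and the minima on both sides kept as optimised at B3LYP-D3(BJ)/def2-SVP, the barrier in electronic energy above the reactant at its lowest located minimum in the gas phase comes to 20.8 kcal/mol at B3LYP-D3(BJ)/def2-SVP, 29.4 kcal/mol at PBE0-D3(BJ)/def2-SVP, 34.6 kcal/mol at PBE0-D3(BJ)/def2-TZVP, 31.0 kcal/mol at ωB97X-D/def2-SVP and 37.5 kcal/mol at ωB97M-V/def2-TZVP. Each figure can also be set beside the starting one. In electronic energy in the gas phase, the change from B3LYP-D3(BJ)/def2-SVP to PBE0-D3(BJ)/def2-SVP//B3LYP-D3(BJ)/def2-SVP raises the barrier, counted from the reactant at its lowest located minimum, by 8.6 kcal/mol. Next, in electronic energy in the gas phase, the change from B3LYP-D3(BJ)/def2-SVP to PBE0-D3(BJ)/def2-TZVP//B3LYP-D3(BJ)/def2-SVP raises the barrier, counted from the reactant at its lowest located minimum, by 13.8 kcal/mol. The remaining comparison is that in electronic energy in the gas phase, the change from B3LYP-D3(BJ)/def2-SVP to ωB97X-D/def2-SVP//B3LYP-D3(BJ)/def2-SVP raises the barrier, counted from the reactant at its lowest located minimum, by 10.2 kcal/mol.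

Does a surrounding medium matter? Going from the gas phase to a conductor-like polarizable continuum model of acetonitrile at B3LYP-D3(BJ)/def2-SVP, in electronic energy, moves the barrier, counted from the reactant at its lowest located minimum, by 0.2 kcal/mol, which counts as about the same; going from the gas phase to the SMD (solvation model based on density) continuum model of acetonitrile at B3LYP-D3(BJ)/def2-SVP, in electronic energy, moves the barrier, counted from the reactant at its lowest located minimum, by 0.5 kcal/mol, which counts as about the same. Going from the gas phase to a conductor-like polarizable continuum model of toluene at B3LYP-D3(BJ)/def2-SVP, in electronic energy, moves the barrier, counted from the reactant at its lowest located minimum, by 0.2 kcal/mol, which counts as about the same; going from the gas phase to the SMD (solvation model based on density) continuum model of toluene at B3LYP-D3(BJ)/def2-SVP, in electronic energy, moves the barrier, counted from the reactant at its lowest located minimum, by 0.3 kcal/mol, which counts as about the same.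

Where does the step lead? The path ends at a 23.2 kcal/mol reaction energy in electronic energy between the minima at the two ends of the path at ωB97M-V/def2-TZVP//B3LYP-D3(BJ)/def2-SVP in the gas phase. The same path has a 13.8 kcal/mol reaction energy in electronic energy between the minima at the two ends of the path at B3LYP-D3(BJ)/def2-SVP in the gas phase. The calculation also gives a 24.5 kcal/mol reaction energy in electronic energy between the separate, relaxed molecules of the two sides at ωB97M-V/def2-TZVP//B3LYP-D3(BJ)/def2-SVP in the gas phase. The blind forecast of 8.0 kcal/mol for the reaction energy in electronic energy between the separate, relaxed molecules of the two sides at ωB97M-V/def2-TZVP//B3LYP-D3(BJ)/def2-SVP in the gas phase was 16.5 kcal/mol too low.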